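Let us put the step on the board and read it slowly: `C/[N+:5]([CH2-:7])=[CH:3]\c1ccc([N+](=O)[O-])cc1.FC[C:8]#[CH:9]>>C[N:5]1[CH2:7][CH:9]=[C:8](CF)[C@H:3]1c1ccc([N+](=O)[O-])cc1`. The forecaster reasoned from these structures that C3-C8 and C7-C9 should form to different extents. The step drawn here, read from left to right, is a 1,3-dipolar cycloaddition of an azomethine ylide to an alkyne. Let us name the players: partner A is `[CH2-:7]/[N+:5](C)=[CH:3]/c1ccc([N+](=O)[O-])cc1`, which bears C3, N5 and C7, and partner B is `[CH:9]#[C:8]CF`, which bears C8 and C9.

Now let us walk around the drawing. In partner A, N5 stands between C3 and C7 and also carries a methyl group. As drawn, N5 has the formal positive charge and C7 the formal negative charge. C3 is joined to N5 by a double bond and carries the nitrophenyl group, while C7 is a bare methylene end. In partner B, C8 carries the fluoromethyl group and C9 is the terminal carbon, with a triple bond drawn between them. Two bonds form, C3-C8 and C7-C9. In the product, N5 is bound by single bonds to C3, to C7 and to its methyl group, and a double bond joins C8 and C9. The product ring has five members, one of them nitrogen.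

Let us go back to the forecaster's reasoning and take it one end at a time. The forecaster reasoned that the nitrophenyl group should pull negative charge onto C3 and make that terminus less nucleophilic. It reasoned that the reactive lobe of partner A would shift toward C7. The forecaster judged C9 to be the more accessible and more electrophilic carbon of partner B. It pictured C8 as carrying its substituent next to the aryl group in the forming ring. From there the forecaster expected C7-C9 to be the shorter of the two forming bonds at the transition state. The forecaster concluded that the transition state would be central, neither early nor late.

What about the height of the barrier? The forecaster judged partner A the electron-rich side and partner B the electron-poor side. It thought the fluoromethyl group only a weak activator. It reasoned that the alkyne would have to bend at the transition state. The forecaster expected these two points to weigh on the barrier.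

With that reasoning on the board, we can turn to the calculation, and one convention comes along: unless something else is named, an energy here is a free energy (low modes after Grimme, 1 M) at PBE0-D3(BJ)/def2-TZVP on geometries from B3LYP-D3(BJ)/def2-SVP in the gas phase and a barrier is counted from the complex of the two partners. How high is the climb from the complex? The calculation arrives at a barrier that comes to 4.1 kcal/mol in free energy (low modes after Grimme, 1 M) above the complex of the two partners at PBE0-D3(BJ)/def2-TZVP//B3LYP-D3(BJ)/def2-SVP in the gas phase. The blind forecast of 23.0 kcal/mol for the barrier in free energy (low modes after Grimme, 1 M) above the complex of the two partners at PBE0-D3(BJ)/def2-TZVP//B3LYP-D3(BJ)/def2-SVP in the gas phase lies 18.9 kcal/mol over the calculated value. Across the whole step we then have a reaction energy of -74.0 kcal/mol in free energy (low modes after Grimme, 1 M) between the minima at the two ends of the path at PBE0-D3(BJ)/def2-TZVP//B3LYP-D3(BJ)/def2-SVP in the gas phase.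

Let us take the geometry one bond at a time. We begin at the aryl-bearing carbon, where the optimised structure has C3-C8 measuring 2.60 Å at the transition state. The forecast of 2.45 Å for C3-C8 is 0.15 Å shorter than the calculated value and counts as a hit. At the methylene end we find C7-C9 measuring 2.35 Å. The forecast of 2.20 Å for C7-C9 is 0.15 Å shorter than the calculated value and counts as a hit. For scale, the closed ring has C3-C8 measuring 1.52 Å at the product end of the path and C7-C9 measuring 1.50 Å.

Lengths are one view of the saddle point, and electrons are another, so we need a second convention: by bond order is meant the Wiberg bond order in the IAO basis, by charge the IAO charge, at B3LYP-D3(BJ)/def2-SVP. How much charge has crossed between the partners? Partner A has given up 0.11 e of charge at the transition state, and partner B has taken up 0.11 e of charge at the transition state. Now we look at the bonds that were already on the drawing. In partner B the calculation has a bond order of 2.62 for C8-C9 at the transition state. In partner A it has a bond order of 1.36 for C7-N5. That leaves the two new bonds, where the bond order of C3-C8 at the transition state, 0.15, is smaller than that of C7-C9, 0.25. How far has each one come? C3-C8 has covered 14% of the way to its product bond order at the transition state, and C7-C9 has covered 22% of the way to its product bond order. On average the two forming bonds stand at 18% of their change in bond order. That brings us to the look of the saddle point as a whole: the blind forecast that the transition state would be central does not hold: the transition state is early.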